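`O=[C:6]1[CH2:5]/[C:2](=C/Cc2ccccc2)[O:1]1`

Look at C5-C2 and C6-O1 in this step: `O=[C:6]1[CH2:5]/[C:2](=C/Cc2ccccc2)[O:1]1>>O=[C:6]=[CH2:5].C(Cc1ccccc1)=[C:2]=[O:1]`. The step drawn here, read from left to right, is a [2+2] cycloreversion of a 4-alkylidene beta-lactone to two ketenes. Both of those bonds break. What has to be made? C5-C6 and O1-C2 are single bonds in the reactant, and each rises to a double bond. What do you start from? The reactant `O=[C:6]1[CH2:5]/[C:2](=C/Cc2ccccc2)[O:1]1` is a four-membered ring of O1, C2, C5 and C6. C6 carries the carbonyl oxygen and is bonded to the ring oxygen O1. C5 is a methylene carbon between C6 and C2. C2 is bonded to O1 and has a double bond to a carbon outside the ring; that carbon bears one hydrogen and a benzyl group. And what do you end with? One product is `[CH2:5]=[C:6]=O`, the parent ketene, with C5 as its methylene end and C6 bearing the oxygen. The other is `[O:1]=[C:2]=CCc1ccccc1`, a ketene in which O1 sits on C2 and the benzyl group stands on the neighbouring carbon. A solvent model enters by single points alone, on the geometries optimised in the gas phase; all barriers rest on electronic energies from B3LYP-D3(BJ)/def2-SVP; as its zero a barrier has the reactant at its lowest located minimum. The barrier of this step is 48.3 kcal/mol in the gas phase, 42.7 kcal/mol in a conductor-like polarizable continuum model of acetonitrile; the shift with the change of medium is -5.6 kcal/mol. Among the steps counted for the class, 55 in all, eight of ten shifts lie from -7.1 kcal/mol to -2.9 kcal/mol, around a median of -4.7 kcal/mol; this step, itself counted, lies within that span. As for a further step of this class, take 4.7 kcal/mol off its barrier in the gas phase to estimate the one in the conductor-like model of acetonitrile, the margin being 2.4 kcal/mol, the farthest that the span runs from its median; such a margin leaves the continuum model's own error aside; with 2.4 kcal/mol of margin on 4.7 kcal/mol, eight cases of ten share the sign of the shift, while its size runs from -7.1 kcal/mol to -2.9 kcal/mol. Taking this step as the case, 48.3 kcal/mol less 4.7 kcal/mol is 43.6 kcal/mol; computed in the conductor-like model of acetonitrile, the barrier is 42.7 kcal/mol, so that 0.9 kcal/mol lies between the two, inside the margin; had nothing been taken off, 5.6 kcal/mol would lie between the two.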